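`COCc1ccccc1-[n:8]1[n:7][n:4][c:3](C)[n:6]1`

Two groups sit on the reacting atoms of the tetrazole: N8 bears a benzene ring, and C3 bears a methyl group. The step as drawn is `COCc1ccccc1-[n:8]1[n:7][n:4][c:3](C)[n:6]1>>COCc1ccccc1[N-:8][N+:6]#[C:3]C.[N:7]#[N:4]`. The step drawn here, read from left to right, is a loss of dinitrogen from a 2-substituted tetrazole to a nitrile imine. The tetrazole ring has five members, four nitrogen atoms and one carbon atom. Its atoms run in the order N8, N7, N4, C3, N6, and N6 closes the ring onto N8. C3 therefore stands between N4 and N6, and N8 between N7 and N6. N7, N4 and N6 carry no substituent and no hydrogen. On the benzene ring, the carbon next to the one bonded to N8 carries a methoxymethyl group, a methylene linked through oxygen to a methyl group. Two molecules stand on the product side, and they hold all the atoms of the tetrazole. One is dinitrogen, made up of N7 and N4. The other is the nitrile imine `C[C:3]#[N+:6][N-:8]c1ccccc1COC`, an open chain in which the benzene ring is bonded to N8, N8 to N6, and N6 to C3. In this chain N8 carries a formal negative charge and N6 a formal positive charge. Two bonds of the ring are gone on the product side: C3-N4 breaks, and N8-N7 breaks. No new bond links atoms that were unbonded in the reactant. N7-N4 is a ring bond in the reactant and a triple bond in dinitrogen, and C3-N6 is a ring bond in the reactant and a triple bond in the nitrile imine. C3 has three neighbours in the reactant, N4, N6 and the methyl carbon, and two in the nitrile imine, N6 and the methyl carbon. N8 has three neighbours in the reactant, the benzene carbon, N7 and N6, and two in the nitrile imine, the benzene carbon and N6. The comparison is of electronic energies in the gas phase; both levels are run on one set of geometries, from B3LYP-D3(BJ)/def2-SVP; reaction energies are differences between the separate, relaxed molecules of the two sides. At B3LYP-D3(BJ)/def2-SVP this step's reaction energy is 19.9 kcal/mol; at B3LYP-D3(BJ)/def2-TZVP it is 13.7 kcal/mol: the reaction energy shifts by -6.2 kcal/mol. Within the class, over 274 counted steps, the shift has its median at -7.1 kcal/mol; -7.6 kcal/mol to -6.4 kcal/mol holds eight of ten; among those counted, this step lies over that span. Given a further step of the class, take 7.1 kcal/mol off its reaction energy at B3LYP-D3(BJ)/def2-SVP to estimate the one at B3LYP-D3(BJ)/def2-TZVP; 0.7 kcal/mol is the margin (how far that span reaches from its median); that margin is on the change of level alone. This step by the rule: 19.9 kcal/mol less 7.1 kcal/mol comes to 12.8 kcal/mol; at B3LYP-D3(BJ)/def2-TZVP the calculation gives 13.7 kcal/mol; the two values lie 0.9 kcal/mol apart, outside the margin.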